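Let us start with the bookkeeping of bonds, and you can follow it on the labelled equation `COc1ccc(/[CH:7]=[N+:6](/C)[O-:3])cc1.FC(F)(F)[C:4]#[CH:8]>>COc1ccc([C@H:7]2[N:6](C)[O:3][CH:8]=[C:4]2C(F)(F)F)cc1`. C7-C4 forms, and O3-C8 forms. Those are the two new bonds. What pays for them? In the drawing, C7-N6 drops to a single bond, and C4-C8, the triple bond of the alkyne, is drawn as a double bond in the product.

Now look at who carries what. In `COc1ccc(/[CH:7]=[N+:6](/C)[O-:3])cc1` the carbon C7 bears the methoxyphenyl ring, N6 bears a methyl group and the formal positive charge, and O3 bears the formal negative charge. In `FC(F)(F)[C:4]#[CH:8]` the trifluoromethyl group stands on C4, and C8 is the end with the hydrogen. So in the product `COc1ccc([C@H:7]2[N:6](C)[O:3][CH:8]=[C:4]2C(F)(F)F)cc1` the trifluoromethyl group ends up next to the carbon with the aryl ring, and the oxygen is joined to the unsubstituted alkyne carbon. Both formal charges are gone in that drawing.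

What does the saddle point look like? The reacting atoms form a ring of five atoms there: C7, N6, O3, C8 and C4. Its geometry, and the geometries of the minima on both sides, were optimised at B3LYP-D3(BJ)/def2-SVP in the gas phase. Every other level you will hear about is a single point on those same geometries.

That leaves you with three questions. How high is the barrier at the geometry's own level? What do the other three levels give for it? And what does each of them give for the reaction energy?

One convention before any energy: what follows is electronic energy at B3LYP-D3(BJ)/def2-SVP in the gas phase wherever nothing else is named, with each barrier counted from the separated molecules.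

Take the barriers, one level after another: on the geometries optimised at B3LYP-D3(BJ)/def2-SVP, the saddle point's and those of the minima on both sides, the barrier in electronic energy above the separated molecules in the gas phase comes to 4.6 kcal/mol at B3LYP-D3(BJ)/def2-SVP, 8.5 kcal/mol at PBE0-D3(BJ)/def2-TZVP, 9.2 kcal/mol at ωB97M-V/def2-TZVP and 12.4 kcal/mol at ωB97X-D/def2-TZVP.

Now the reaction energies, in the same order of levels. At the geometry's own level you have a -52.5 kcal/mol reaction energy in electronic energy between the separate, relaxed molecules of the two sides at B3LYP-D3(BJ)/def2-SVP in the gas phase. Next in line stands a -53.2 kcal/mol reaction energy in electronic energy between the separate, relaxed molecules of the two sides at PBE0-D3(BJ)/def2-TZVP//B3LYP-D3(BJ)/def2-SVP in the gas phase. The third entry is a -54.0 kcal/mol reaction energy in electronic energy between the separate, relaxed molecules of the two sides at ωB97M-V/def2-TZVP//B3LYP-D3(BJ)/def2-SVP in the gas phase. The fourth is a -51.3 kcal/mol reaction energy in electronic energy between the separate, relaxed molecules of the two sides at ωB97X-D/def2-TZVP//B3LYP-D3(BJ)/def2-SVP in the gas phase.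

How far does each barrier stand from the one at the geometry's own level? For the second level, going from B3LYP-D3(BJ)/def2-SVP to PBE0-D3(BJ)/def2-TZVP//B3LYP-D3(BJ)/def2-SVP, in electronic energy in the gas phase, raises the barrier, counted from the separated molecules, by 4.0 kcal/mol. For the third, going from B3LYP-D3(BJ)/def2-SVP to ωB97M-V/def2-TZVP//B3LYP-D3(BJ)/def2-SVP, in electronic energy in the gas phase, raises the barrier, counted from the separated molecules, by 4.6 kcal/mol. For the fourth, going from B3LYP-D3(BJ)/def2-SVP to ωB97X-D/def2-TZVP//B3LYP-D3(BJ)/def2-SVP, in electronic energy in the gas phase, raises the barrier, counted from the separated molecules, by 7.8 kcal/mol.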